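`C[C:3](N/[CH:4]=[CH:8]/C)=[O:6]`

The ring in which the bonds of this step change has four atoms at the saddle point, C3, C4, C8 and O6, and the step is drawn as `C[C:3](N/[CH:4]=[CH:8]/C)=[O:6]>>C[C:3]12N[CH:4]1[CH:8](C)[O:6]2`. A class here gathers steps in which the same bonds change; in this step a carbon-carbon bond forms, a carbon-oxygen bond forms, a carbon-carbon double bond becomes a single bond and a carbon-oxygen double bond becomes a single bond; its fellow members are steps that start from one molecule, from a public data set, recomputed here. For the class it counts which bonds change and which of them share an atom, nothing else in the molecule; no member has more than 9 non-hydrogen atoms.

The reactant is one open-chain molecule, an acetamide whose nitrogen carries a propenyl chain. C3 is the amide carbon: it bears a methyl group, the nitrogen and a double bond to O6. The nitrogen bears one hydrogen and links C3 to C4. C4 and C8 are the two carbons of the alkene, drawn trans: C4 bears the nitrogen and a hydrogen, C8 a methyl group and a hydrogen. In the step, C3-C4 forms between the amide carbon and the alkene carbon on the nitrogen, and C8-O6 forms between the carbonyl oxygen and the alkene carbon with the methyl group. C4-C8 drops to a single bond, and C3-O6 drops to a single bond. The product is bicyclic: the new C3-C4 bond closes a three-membered ring with the nitrogen, and the new C8-O6 bond closes a second ring, which shares C3-C4 with the three-membered ring. C3 now bears four single bonds, and O6 is an ether oxygen between C3 and C8.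

The two barriers are taken from the minimum at the reactant end of the path; one level serves throughout, B3LYP-D3(BJ)/def2-SVP in the gas phase, for geometries and harmonic frequencies too; in this class one molecule passes through the saddle point. No vibration is ever at rest; what all of them keep at absolute zero is the zero-point energy, and its change enters the barrier. With zero-point energy the barrier of this step reads 89.1 kcal/mol, in electronic energy 91.6 kcal/mol: they differ by the correction, -2.5 kcal/mol. In the 107 steps counted for this class the median correction is -1.6 kcal/mol, four in five from -2.5 kcal/mol to -1.0 kcal/mol; this step's correction lies at the lower end of that range. With 1.6 kcal/mol taken off, the electronic barrier met the barrier with zero-point energy within 0.9 kcal/mol in at least four of five counted steps; the same serves for a further step of the class. Here: 91.6 kcal/mol less 1.6 kcal/mol leaves 90.0 kcal/mol, against 89.1 kcal/mol computed: 0.9 kcal/mol apart, inside the margin.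

How often such an estimate holds was counted on some computed cases of the class; for further cases it may hold less often.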